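`[CH2:7]=[O+:1][O-:2].FC(F)(F)c1ccc([CH:5]=[CH2:8])cc1>>FC(F)(F)c1ccc([CH:5]2[CH2:7][O:1][O:2][CH2:8]2)cc1`

`[CH2:7]=[O+:1][O-:2].CC(C)(C)[CH:5]=[CH2:8]>>CC(C)(C)[CH:5]1[CH2:7][O:1][O:2][CH2:8]1`

The two reactions shown share their class: either one, taken from left to right as drawn, is a 1,3-dipolar cycloaddition of a carbonyl oxide to an alkene.

The single change between the two structures is the group on C5: the 4-(trifluoromethyl)phenyl member has a 4-(trifluoromethyl)phenyl group there, the tert-butyl member a tert-butyl group. On the left-hand side of each reaction stand two separate molecules. One is shared by both members: the carbonyl oxide, a chain of three atoms, C7, O1 and O2, with a double bond C7-O1, a formal positive charge on O1 and a formal negative charge on O2. The other is the alkene, with a double bond between C5 and C8, where C8 is a methylene end and C5 bears the varied group. On the right-hand side of each reaction stands one molecule, a five-membered ring of C5, C7, O1, O2 and C8, with the two oxygens next to each other. Two bonds are new there: C7-C5 and O2-C8. C7-O1 drops to a single bond, C5-C8 drops to a single bond, and the formal charges on O1 and O2 are gone. The varied group stands on C5 on both sides, directly on an atom whose bonds change: on the left-hand side on a carbon of the alkene double bond, on the right-hand side on a ring carbon that carries the new bond C7-C5.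

Gas phase and electronic energy are common to the four reaction energies; for both members the reaction energy is taken between the separate, relaxed molecules of the two sides, right-hand side less left-hand side; a difference of 1.0 kcal/mol or less is too close to call; above that, the lower reaction energy is the more negative or less positive one; the structures of reactants and products were optimised once, at B3LYP-D3(BJ)/def2-SVP, and both levels use them.

For the reaction energy at B3LYP/def2-SVP the calculation returns -59.6 kcal/mol for the 4-(trifluoromethyl)phenyl member and -61.1 kcal/mol for the tert-butyl member; the difference comes to 1.5 kcal/mol, and the lower value belongs to the tert-butyl member.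

The reaction energies at B3LYP-D3(BJ)/def2-SVP are -64.6 kcal/mol (the 4-(trifluoromethyl)phenyl member) and -66.7 kcal/mol (the tert-butyl member), so that the tert-butyl member lies 2.1 kcal/mol lower.

Subtracting the 4-(trifluoromethyl)phenyl member's reaction energy from the tert-butyl member's gives the energy of a formal exchange: the tert-butyl member's reaction forwards, the 4-(trifluoromethyl)phenyl member's backwards.

Between B3LYP/def2-SVP and B3LYP-D3(BJ)/def2-SVP the shifts in reaction energy are -5.0 kcal/mol for the 4-(trifluoromethyl)phenyl member, -5.6 kcal/mol for the tert-butyl member; the difference between the two changes by 0.6 kcal/mol, from -1.5 kcal/mol to -2.1 kcal/mol.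

From 175 reactions of this class 196 pairs were formed and counted: signs aside, the median is 5.0 kcal/mol for a reaction energy's shift and 0.3 kcal/mol for a difference's change, and 0.7 kcal/mol bounds the change in eight pairs out of ten; a lower member is named at B3LYP/def2-SVP in 127 pairs; at B3LYP-D3(BJ)/def2-SVP that member stays lower in 123, gives way in none, and the call is too close in 4; this pair is part of that count.

Looking ahead to the next pair of this class, take the difference at B3LYP-D3(BJ)/def2-SVP to be its value at B3LYP/def2-SVP: within 0.7 kcal/mol of that value eight times out of ten; the lower member stays the lower in 123 of 127 pairs that can be ranked; single reaction energies are shifted at least twice as much, 5.0 kcal/mol against 0.3 kcal/mol in the median; agreement between the two settings is counted; the accuracy of either level is a separate matter.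

For this pair the rule is off by 0.6 kcal/mol, a miss within the 0.7 kcal/mol that covers eight pairs in ten; at B3LYP/def2-SVP as at B3LYP-D3(BJ)/def2-SVP, the lower reaction energy belongs to the tert-butyl member.

How often such an estimate holds was counted on some computed cases of the class; for further cases it may hold less often.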